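We start with the ring of atoms in which the bonds change, and to see it we write the whole step on the board: `COC(=O)C[N+:8](=[CH2:9])[O-:1].C1C[CH:4]=[CH:5]1>>COC(=O)C[N:8]1[CH2:9][C@H:5]2CC[C@H:4]2[O:1]1`. The step drawn here, read from left to right, is a 1,3-dipolar cycloaddition of a nitrone to an alkene.

Let us walk round the ring at the saddle point, which holds five atoms: O1, N8, C9, C5 and C4. On the drawing, C9-C5 is a new bond and O1-C4 is a new bond, which makes two bonds that form. C9-N8 drops to a single bond, and C5-C4 drops to a single bond. The transition state is exo: the rest of the alkene's ring, the ring that holds C5 and C4, points away from the dipole's middle atom, N8.

We have this saddle point and the minima on both sides as optimised at B3LYP-D3(BJ)/def2-SVP, and every other level here is a single point on those geometries. That leaves us with some open questions. How high is the saddle point? What does each further level give for it? And what happens to the energy of the whole step?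

One convention for the board: unless the sentence names something else, read every energy as electronic energy at B3LYP-D3(BJ)/def2-SVP in the gas phase and every barrier as measured from the separated molecules. We begin with the height of the saddle point, where the calculation arrives at a barrier that comes to 3.2 kcal/mol above the separated molecules, in electronic energy at B3LYP-D3(BJ)/def2-SVP in the gas phase. Now we swap only the basis set, and on those same geometries we find a barrier that comes to 8.3 kcal/mol above the separated molecules, in electronic energy at B3LYP-D3(BJ)/def2-TZVP//B3LYP-D3(BJ)/def2-SVP in the gas phase. The third name on our list carries another functional on that basis set, and there we write down a barrier that comes to 10.0 kcal/mol above the separated molecules, in electronic energy at M06-2X/def2-TZVP//B3LYP-D3(BJ)/def2-SVP in the gas phase.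

Now the two ends of the step. For the separated reactants and the product, we start with a reaction energy that comes to -43.8 kcal/mol between the separate, relaxed molecules of the two sides, in electronic energy at B3LYP-D3(BJ)/def2-SVP in the gas phase. The second name on our list gives a reaction energy that comes to -36.5 kcal/mol between the separate, relaxed molecules of the two sides, in electronic energy at B3LYP-D3(BJ)/def2-TZVP//B3LYP-D3(BJ)/def2-SVP in the gas phase. The third gives a reaction energy that comes to -44.9 kcal/mol between the separate, relaxed molecules of the two sides, in electronic energy at M06-2X/def2-TZVP//B3LYP-D3(BJ)/def2-SVP in the gas phase.

Back to the saddle point. What separates each single-point barrier from the barrier at the level of the geometry? We take the levels in the same order. From B3LYP-D3(BJ)/def2-SVP to B3LYP-D3(BJ)/def2-TZVP//B3LYP-D3(BJ)/def2-SVP the barrier, counted from the separated molecules, rises by 5.1 kcal/mol; both barriers are in electronic energy in the gas phase. For the last name on the board, from B3LYP-D3(BJ)/def2-SVP to M06-2X/def2-TZVP//B3LYP-D3(BJ)/def2-SVP the barrier, counted from the separated molecules, rises by 6.8 kcal/mol; both barriers are in electronic energy in the gas phase.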